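I start with what the forecaster could see. It had the two drawn structures, the list of bonds that change, the level and the medium. It had no energy, no length, no bond order. I want the same view, so I look at the reaction: `C[C:6](C)=[N:2]/[C:3](C)=[N:5]/N>>C[C:6]1(C)[N:2]=[C:3](C)[N:5]1N`.

The reactant is an open chain, `C[C:6](C)=[N:2]/[C:3](C)=[N:5]/N`. C6 carries two methyl groups and is doubly bonded to N2. N2 is singly bonded to C3. C3 carries one methyl group and is doubly bonded to N5. N5 carries the amino group. In the product `C[C:3]1=[N:2][C:6](C)(C)[N:5]1N` the two chain ends are joined, so a ring of four atoms closes. The new bond is C6-N5. C6-N2 drops to a single bond. C3-N2 rises to a double bond. C3-N5 drops to a single bond. Nothing breaks outright.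

Now the forecast. The forecaster reasoned that this is a four-electron ring closure in which the chain ends would have to twist to reach each other. It expected the small ring to be costly to make. It reasoned that the chain would give up the conjugation of its two imine units, and that one new single bond would hardly repay the lost double bond. The forecaster thought the two methyl groups on C6 and the amino group on N5 would help only a little. It therefore expected a high barrier. It also expected an energy-consuming step, so the saddle point should look like the product. On the same reasoning it guessed that the ring would be largely closed there, with the new bond already fairly short.

I turn to the calculation. On geometry, it gives C6-N5 measuring 2.07 Å at the transition state, and for the finished ring C6-N5 measuring 1.52 Å at the product end of the path. How far along is the bonding? One convention: by bond order is meant the Wiberg bond order in the IAO basis, by charge the IAO charge, at B3LYP-D3(BJ)/def2-SVP. The saddle point shows C6-N5 with a bond order of 0.43 at the transition state. The three ring bonds that were already there come as C6-N2 with a bond order of 1.29, C3-N2 with a bond order of 1.46 and C3-N5 with a bond order of 1.37. As a share of the way, C6-N5 stands at 44% of its change in bond order. As for the course, the path has a single stage.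

Now I need energies, and their convention: the level is ωB97M-V/def2-TZVP//B3LYP-D3(BJ)/def2-SVP in the gas phase and the energies are given in electronic energy, unless something else is named; a barrier is counted from the minimum at the reactant end of the path. The calculation gives a barrier of 29.8 kcal/mol in electronic energy above the minimum at the reactant end of the path at ωB97M-V/def2-TZVP//B3LYP-D3(BJ)/def2-SVP in the gas phase. For the whole step it gives a reaction energy of 8.1 kcal/mol in electronic energy between the minima at the two ends of the path at ωB97M-V/def2-TZVP//B3LYP-D3(BJ)/def2-SVP in the gas phase.

I go through the guesses one by one. On the climb: the blind forecast of 43.0 kcal/mol for the barrier in electronic energy above the minimum at the reactant end of the path at ωB97M-V/def2-TZVP//B3LYP-D3(BJ)/def2-SVP in the gas phase came out 13.2 kcal/mol too high. On the place of the saddle point along the path: the blind forecast that the transition state would be late does not hold: the saddle point is central. On the length of the new bond: the blind forecast of 2.02 Å for C6-N5 at the transition state came out 0.05 Å too short, which counts as a hit.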